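Which bonds change in `COCC[C:4]#[CH:1].C1CO[BH:3]O1>>COCC/[CH:4]=[CH:1]/[B:3]1OCCO1`, and what barrier does this step have? As drawn, from left to right, this step is a hydroboration of an alkyne by a free monomeric borane, boron and hydrogen adding to one side over four centres. The bonds to be made are C1-B3 and C4-H3, and the bond to be broken is B3-H3. The alkyne `[CH:1]#[C:4]CCOC` is terminal: C1 is its end carbon and bears one hydrogen, while C4 is the inner alkyne carbon and bears a chain of two methylene groups that ends in a methyl ether oxygen. The borane `[BH:3]1OCCO1` holds its boron, B3, in a five-membered ring made up of that boron, two oxygens and two methylene carbons; B3 is bonded to both ring oxygens and to H3. In the product `COCC/[CH:4]=[CH:1]/[B:3]1OCCO1`, C1-C4 is drawn as a double bond, C1 bears B3 and its own hydrogen, and C4 bears the former H3 and the chain. The boron ring and the chain stand trans across the new double bond. Barriers from the separated molecules, in electronic energy, in the gas phase, on geometries optimised at B3LYP-D3(BJ)/def2-SVP. The barrier of this step: 31.1 kcal/mol at B3LYP-D3(BJ)/def2-SVP; 35.8 kcal/mol at B3LYP-D3(BJ)/def2-TZVP; the move, +4.7 kcal/mol. Among the 67 steps of its class computed alike the median move is +4.1 kcal/mol; between +3.5 kcal/mol and +5.6 kcal/mol lie eight of ten: this step lies inside that span. Add the class's median to a barrier at B3LYP-D3(BJ)/def2-SVP: in eight of ten or more of these steps the sum lay within 1.5 kcal/mol of the barrier at B3LYP-D3(BJ)/def2-TZVP; on a next step of the class allow for as much. If nothing is added, this step's barrier at B3LYP-D3(BJ)/def2-SVP is 4.7 kcal/mol off the one at B3LYP-D3(BJ)/def2-TZVP; adding the median gives 35.2 kcal/mol and leaves 0.6 kcal/mol: within the allowance. This step is itself among the 67 steps counted.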